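`COC(=O)[C:4]1=[C:10](C(C)C)[O:7][C:3](=[O:9])[C:2]1=[O:8]`

The bonds to be made and broken centre on O7-C3 and C3-C2 in the reaction as drawn, `COC(=O)[C:4]1=[C:10](C(C)C)[O:7][C:3](=[O:9])[C:2]1=[O:8]>>COC(=O)[C:4]([C:10](C(C)C)=[O:7])=[C:2]=[O:8].[C-:3]#[O+:9]`.

As drawn, from left to right, this step is a loss of carbon monoxide from a furan-2,3-dione to an alpha-oxoketene.

What is the molecule on the left? It is a five-membered ring of C2, C3, O7, C10 and C4, with O7 as its one oxygen. C2 carries O8 and C3 carries O9, each as a carbonyl, and these two carbonyl carbons are joined to each other. C4 and C10 share the ring's double bond.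

What sits at the reacting atoms? C10 bears an isopropyl group beside O7, and C4 bears the methyl ester group.

What stands on the right? There are two molecules. One is an open chain in which C4 bears the ester group, the ketone carbon C10 and the ketene unit of C2 and O8. The other is carbon monoxide, C3 and O9 alone, drawn with a negative formal charge on C3 and a positive one on O9.

Which bonds are gone, and which are new? O7-C3 and C3-C2 break, and the ring opens. No pair of atoms is newly bonded. O7-C10 rises to a double bond, C2-C4 rises to a double bond, and C4-C10 drops to a single bond. C3-O9 rises to a triple bond.

One set of geometries, optimised at B3LYP-D3(BJ)/def2-SVP, serves both levels; all energies are electronic energies in the gas phase; a reaction energy is the difference between the separate, relaxed molecules of the two sides.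

The reaction energy of this step is 16.4 kcal/mol at B3LYP/def2-SVP, 19.3 kcal/mol at B3LYP-D3(BJ)/def2-SVP; that is a shift of +2.9 kcal/mol.

In this class, with 350 steps counted, the shift has its median at +3.0 kcal/mol; +2.6 kcal/mol to +3.2 kcal/mol holds eight of ten; this step is among those counted and lies inside that span.

Given a further step of the class, add 3.0 kcal/mol to its reaction energy at B3LYP/def2-SVP to estimate the one at B3LYP-D3(BJ)/def2-SVP, give or take 0.4 kcal/mol, that span's farthest reach from its median; what the margin covers is the shift's spread among the counted steps, not the error of either level.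

Worked on this step, 16.4 kcal/mol plus 3.0 kcal/mol makes 19.4 kcal/mol, against 19.3 kcal/mol at B3LYP-D3(BJ)/def2-SVP, 0.1 kcal/mol away, inside the margin. For steps of this kind the more reliable ωB97M-V/def2-TZVP puts the reaction energy about 8 kcal/mol lower than B3LYP-D3(BJ)/def2-SVP does, which would make it about +11 kcal/mol for this step.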